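In `C[C:8](C)=[CH:3][O:9][C:6](N)=O>>C[C:8](C)([C:6](N)=O)[CH:3]=[O:9]` the bond to be made is C6-C8 and the bond to be broken is C6-O9. In this step a carbon-carbon bond forms, a carbon-oxygen bond breaks, a carbon-oxygen single bond becomes a double bond and a carbon-carbon double bond becomes a single bond; the steps of its class, steps that start from one molecule, taken from a public data set and computed anew, all share this pattern of bonds between the same elements. In the steps of one class the same bonds change and the same ones share an atom; the members have at most 10 non-hydrogen atoms. The reactant is an enol carbamate, an open-chain, neutral molecule, and the product is an isomer of it. C8 carries two methyl groups and is joined by a double bond to C3. C3 carries one hydrogen and O9. O9 is the single-bonded oxygen of the carbamate group and links C3 to C6. C6 is the carbonyl carbon of that group; beside O9 it carries a doubly bonded oxygen and an amino group. The labelled atoms lie along the chain C8, C3, O9, C6, with C6 and C8 at its two ends and no bond between them as drawn. The carbamoyl unit, C6 with its oxygen and its amino group, passes from O9 to C8. C3-O9 rises to a double bond and C8-C3 drops to a single bond. At the saddle point the reacting atoms C3, C8, C6 and O9 form a ring of four atoms. The product is an aldehyde and a primary amide on one quaternary carbon: C8 now bears C6 as the amide carbon and C3 as the aldehyde carbon, with O9 as the aldehyde oxygen. Both barriers are electronic energies in the gas phase, counted from the minimum at the reactant end of the path, on geometries from B3LYP-D3(BJ)/def2-SVP. 70.1 kcal/mol at B3LYP/def2-SVP, 67.5 kcal/mol at B3LYP-D3(BJ)/def2-SVP: this step's barrier moves by -2.6 kcal/mol between the two. Of its class 82 steps are computed alike: for them that move has a median of -0.6 kcal/mol, and eight of ten lie between -1.8 kcal/mol and -0.1 kcal/mol: this step lies under the lower end of that span. Here the allowance outweighs the class's median move, -0.6 kcal/mol; for a next step of this class computed alike, add the class's median to its barrier at B3LYP/def2-SVP and allow 1.2 kcal/mol either way for the barrier at B3LYP-D3(BJ)/def2-SVP: the sum lay that near in eight of ten or more of the steps counted. This step's own barriers, 70.1 kcal/mol at B3LYP/def2-SVP and 67.5 kcal/mol at B3LYP-D3(BJ)/def2-SVP, differ by 2.6 kcal/mol; adding the median gives 69.5 kcal/mol and leaves 2.0 kcal/mol: outside the allowance. This step belongs to the 82 steps counted.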